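`FC(F)(F)[C:3]#[N+:7][O-:9].COC[C:5]#[N:6]`

Five reacting atoms, C3, N7, O9, C5 and N6, make up the ring at the saddle point of this step: `FC(F)(F)[C:3]#[N+:7][O-:9].COC[C:5]#[N:6]>>COC[c:5]1[o:9][n:7][c:3](C(F)(F)F)[n:6]1`.

As drawn, from left to right, this step is a 1,3-dipolar cycloaddition of a nitrile oxide to a nitrile.

The first molecule, `[O-:9][N+:7]#[C:3]C(F)(F)F`, is the nitrile oxide. Its three reacting atoms run in a chain from C3 through N7 to O9. C3 carries a trifluoromethyl group and is joined to N7 by a triple bond, and N7 is joined to O9 by a single bond. N7 bears a formal plus charge and O9 a formal minus charge.

The second molecule, `COC[C:5]#[N:6]`, is the nitrile. C5 and N6 are joined by a triple bond, and N6 is the bare end of the cyano group. C5 carries a methylene group, which leads through an ether oxygen to a methyl group. This molecule has no formal charges.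

The two molecules are joined at both ends of each reacting unit. The nitrile nitrogen N6 meets the nitrile oxide carbon C3, and C3-N6 forms. The oxygen O9 meets the nitrile carbon C5, and O9-C5 forms. Each of these two new bonds links an atom of one molecule to an atom of the other.

The product, `COC[c:5]1[n:6][c:3](C(F)(F)F)[n:7][o:9]1`, is an oxadiazole: a five-membered ring of O9, N7, C3, N6 and C5, with the formal charges gone. C3-N7 and N6-C5, triple bonds as drawn in the reactants, now stand as bonds of this ring. C3 bears the trifluoromethyl group and C5 bears the methoxymethyl group.

In this class two molecules meet at the saddle point; level, geometries and harmonic frequencies: B3LYP-D3(BJ)/def2-SVP, gas phase; both barriers count from the separated molecules.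

Added here is the change in zero-point energy, the energy that a molecule's vibrations keep even at absolute zero.

8.9 kcal/mol in electronic energy, 9.4 kcal/mol with zero-point energy: a correction of +0.5 kcal/mol.

56 reactions counted for the class: a median correction of +0.7 kcal/mol, four in five between +0.4 kcal/mol and +1.2 kcal/mol.

For a further reaction of the class: its electronic barrier plus 0.7 kcal/mol, margin 0.5 kcal/mol: enough in at least four of five counted reactions.

For this reaction the sum is 9.6 kcal/mol, the computed barrier 9.4 kcal/mol: a gap of 0.2 kcal/mol, inside the margin.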